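The bonds to be made and broken are read off the reaction as drawn, `C=C[CH:5]=[C:3]=O.CCO[CH:9]=[CH2:1]>>C=C[C@@H:5]1[C:3](=O)[C@@H:9](OCC)[CH2:1]1`. As drawn, from left to right, this step is a [2+2] cycloaddition of a ketene with an alkene to a cyclobutanone. C5-C1 forms and C3-C9 forms, and no drawn bond breaks; C5-C3 drops to a single bond and C9-C1 drops to a single bond. The ketene on the left has C3 doubly bonded to oxygen as well as to C5, and C5 carries one hydrogen and a vinyl group. Its partner is ethyl vinyl ether, in which C9 carries one hydrogen and the ethoxy group, bonded through oxygen, while C1 is a methylene end. The new bond C5-C1 joins the vinyl-bearing carbon of the ketene to that methylene end, and the new bond C3-C9 joins the carbonyl carbon of the ketene to the ethoxy-bearing carbon of the ether. The product on the right is a single molecule with a ring of four carbons, in the sequence C5, C3, C9, C1. C3 is its ketone carbon and has no hydrogen. C5 and C9 flank C3; each bears four different groups and is drawn with a defined configuration. A reaction energy is the difference between the separate, relaxed molecules of the two sides; one set of geometries, optimised at B3LYP-D3(BJ)/def2-SVP, serves both levels; electronic energies in the gas phase are used throughout. This step's reaction energy reads -17.8 kcal/mol at B3LYP-D3(BJ)/def2-SVP and -11.7 kcal/mol at B3LYP-D3(BJ)/def2-TZVP: a shift of +6.1 kcal/mol. In this class, with 85 steps counted, the same change of level shifts the reaction energy by +6.3 kcal/mol in the median, by +5.6 kcal/mol to +7.1 kcal/mol in eight of ten; this step is among those counted and lies inside that span. Given a further step of the class, its reaction energy at B3LYP-D3(BJ)/def2-SVP plus 6.3 kcal/mol stands for the one at B3LYP-D3(BJ)/def2-TZVP; 0.8 kcal/mol is the margin, that span's farthest reach from its median; such a margin covers the move from one level to the other and says nothing of the error left at the second. On this step: -17.8 kcal/mol plus 6.3 kcal/mol gives -11.5 kcal/mol, against -11.7 kcal/mol at B3LYP-D3(BJ)/def2-TZVP, 0.2 kcal/mol away, inside the margin. This step's reaction energy is better taken from ωB97M-V/def2-TZVP, which on the same geometries gives -19.5 kcal/mol.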